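A blind forecast of this step starts from what the drawing offers: the two structures, the bonds that change, the level and the medium. No number of the calculation enters it. The reaction as drawn is `C1CC[S:9]C1.C[CH2:4][F:3]>>C[CH2:4][S+:9]1CCCC1.[F-:3]`. The step drawn here, read from left to right, is a bimolecular alkylation of a sulfide by an alkyl halide to a sulfonium salt. Partner A is `C1CC[S:9]C1`, which bears S9, and partner B is `C[CH2:4][F:3]`, which bears F3 and C4.

The ring of partner A holds four carbons and S9, and two methylene groups flank S9. In partner B, C4 is a primary carbon that bears a methyl group and F3. On the product side S9 carries three carbons and a positive formal charge, and F3 stands alone as a fluoride anion. Two neutral molecules thus become a cation and an anion. The bond S9-C4 forms and the bond C4-F3 breaks.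

The forecaster reasoned that S9 would be a moderately good nucleophile. It pictured S9 attacking C4 from the side opposite F3. The forecaster judged that approach to C4 would be easy. It argued that fluoride would be a small, hard and reluctant leaving group. The forecaster concluded that this leaving group would be the dominant factor. A neutral nucleophile breaking a strong carbon-fluorine bond should make the transition state demanding. From this the forecaster guessed a figure for the barrier. The products were expected to lie above the reactant complex, and the forecaster inferred that the transition state should resemble them and stand late on the path. It pictured C4-F3 well stretched and S9-C4 already fairly short at that point, and it guessed a length for each.

The calculation locates a saddle point with a single imaginary frequency of 473i cm-1. The path has a single stage. The optimised structure has an angle S9-C4-F3 of 164° at the transition state. Of the two reacting bonds, the breaking one runs from C4-F3 measuring 1.42 Å at the reactant end of the path to C4-F3 measuring 2.03 Å at the transition state. The forecast of 2.00 Å for C4-F3 was 0.03 Å too short, which counts as a hit. The forming bond shows S9-C4 measuring 2.37 Å, and the path ends with S9-C4 measuring 1.84 Å at the product end of the path. The blind forecast of 2.45 Å for S9-C4 at the transition state was 0.08 Å too long, which counts as a hit.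

Lengths alone leave open how far each bond has changed, and bond orders address that question. The charges are IAO charges and the bond orders are of Wiberg's kind, in the IAO basis, at B3LYP-D3(BJ)/ma-def2-SVP (with p functions on hydrogen). The two reacting bonds carry a bond order of 0.48 for S9-C4 at the transition state and a bond order of 0.30 for C4-F3. S9-C4 stands at 50% of its change in bond order, and C4-F3 stands at 67% of its change in bond order. The motion across the saddle point involves both bonds: S9-C4 makes up 44% of the stretching of the two forming and breaking bonds in the imaginary mode, and C4-F3 makes up 56% of the stretching of the two forming and breaking bonds in the imaginary mode. On average the two forming and breaking bonds stand at 58% of their change in bond order at the transition state, with a synchronicity of 0.85 at the transition state. On the place of the saddle point along the path, the blind forecast that the transition state would be late does not hold: this is a central transition state.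

The electrons move with the atoms. The sulfur centre passes from a charge of -0.04 e on S9 at the reactant end of the path to a charge of 0.25 e on S9 at the transition state. The departing atom passes from a charge of -0.38 e on F3 at the reactant end of the path to a charge of -0.77 e on F3 at the transition state. Between the partners, partner A has given up 0.37 e of charge at the transition state, and partner B has taken up 0.37 e of charge at the transition state.

Energy is the remaining question. For what comes next, unless something else is named, an energy here is an electronic energy at ωB97M-V/def2-TZVP on geometries from B3LYP-D3(BJ)/ma-def2-SVP (with p functions on hydrogen) in a conductor-like polarizable continuum model of acetonitrile, and a barrier is counted from the complex of the two partners; the geometries were optimised in that medium too. Across the whole step the path carries a 14.4 kcal/mol reaction energy in electronic energy between the minima at the two ends of the path at ωB97M-V/def2-TZVP//B3LYP-D3(BJ)/ma-def2-SVP (with p functions on hydrogen) in a conductor-like polarizable continuum model of acetonitrile. The energy of the saddle point can be split between the two partners and the contact between them. The electronic distortion energy of partner B at B3LYP-D3(BJ)/ma-def2-SVP (with p functions on hydrogen) in a conductor-like polarizable continuum model of acetonitrile, 41.3 kcal/mol, is larger than that of partner A, 0.2 kcal/mol. The 0.2 kcal/mol of electronic energy to distort partner A, the 41.3 kcal/mol of electronic energy to distort partner B and the electronic interaction energy of -15.3 kcal/mol between them add up to the barrier of 26.2 kcal/mol in electronic energy above the separated molecules at B3LYP-D3(BJ)/ma-def2-SVP (with p functions on hydrogen) in a conductor-like polarizable continuum model of acetonitrile. The figure that answers the opening question about the climb is a barrier in electronic energy above the complex of the two partners at ωB97M-V/def2-TZVP//B3LYP-D3(BJ)/ma-def2-SVP (with p functions on hydrogen) in a conductor-like polarizable continuum model of acetonitrile that comes to 36.2 kcal/mol. The blind forecast of 32.0 kcal/mol for the barrier in electronic energy above the complex of the two partners at ωB97M-V/def2-TZVP//B3LYP-D3(BJ)/ma-def2-SVP (with p functions on hydrogen) in a conductor-like polarizable continuum model of acetonitrile was 4.2 kcal/mol too low.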